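The ring of reacting atoms at the saddle point has six members, and the drawn step names them: `CC(=O)O/[CH:1]=[CH:5]/[CH:8]=[CH2:6].C[C:3](C)=[CH:4][N+](=O)[O-]>>CC(=O)O[C@@H:1]1[CH:5]=[CH:8][CH2:6][C:3](C)(C)[C@H:4]1[N+](=O)[O-]`. As drawn, from left to right, this step is a Diels-Alder reaction.

Take the left side the way anyone planning this step would. The first molecule, `[CH2:6]=[CH:8]/[CH:5]=[CH:1]/OC(C)=O`, is a chain of four carbons running C1, C5, C8, C6, with an acetoxy group on C1. The second, `C[C:3](C)=[CH:4][N+](=O)[O-]`, has two methyl groups on C3 and the nitro group on C4. Two bonds form, C6-C3 and C1-C4. C5-C1 drops to a single bond. C6-C8 drops to a single bond as well, and so does C3-C4, while C8-C5 rises to a double bond. In the product, a six-membered carbon ring, C1 carries the acetoxy group, C4 the nitro group and C3 both methyl groups, and the remaining ring double bond lies between C5 and C8. The saddle point is exo, with the nitro group as the reference group.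

A barrier quoted in a paper is always a barrier at some level. Here the saddle point and the minima on both sides were optimised at B3LYP-D3(BJ)/def2-SVP, and each other level is a single point on those geometries. How high is the climb at the geometry's own level? What do the other levels give for this saddle point? And how far does each number lie from the first?

The setting, unless another is named: electronic energy, B3LYP-D3(BJ)/def2-SVP, the gas phase, with a barrier measured from the separated molecules. For the climb over this saddle point, the calculation has a 10.9 kcal/mol barrier in electronic energy above the separated molecules at B3LYP-D3(BJ)/def2-SVP in the gas phase. The first single point returns a 24.2 kcal/mol barrier in electronic energy above the separated molecules at B3LYP/6-31G(d)//B3LYP-D3(BJ)/def2-SVP in the gas phase. The next one comes to a 17.7 kcal/mol barrier in electronic energy above the separated molecules at M06-2X/def2-TZVP//B3LYP-D3(BJ)/def2-SVP in the gas phase. The last one comes to an 18.1 kcal/mol barrier in electronic energy above the separated molecules at ωB97X-D/6-311+G(d,p)//B3LYP-D3(BJ)/def2-SVP in the gas phase.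

Now the far end of the path, the product set against the two starting molecules. The geometry's own level has a reaction energy of -43.8 kcal/mol in electronic energy between the separate, relaxed molecules of the two sides at B3LYP-D3(BJ)/def2-SVP in the gas phase. The first single point has a reaction energy of -31.6 kcal/mol in electronic energy between the separate, relaxed molecules of the two sides at B3LYP/6-31G(d)//B3LYP-D3(BJ)/def2-SVP in the gas phase. The next one has a reaction energy of -44.3 kcal/mol in electronic energy between the separate, relaxed molecules of the two sides at M06-2X/def2-TZVP//B3LYP-D3(BJ)/def2-SVP in the gas phase. The last one has a reaction energy of -48.1 kcal/mol in electronic energy between the separate, relaxed molecules of the two sides at ωB97X-D/6-311+G(d,p)//B3LYP-D3(BJ)/def2-SVP in the gas phase.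

Back to the barrier, and to the gap between each level and the geometry's own. With B3LYP-D3(BJ)/def2-SVP as the reference, B3LYP/6-31G(d)//B3LYP-D3(BJ)/def2-SVP gives a barrier, counted from the separated molecules, that is 13.3 kcal/mol higher, in electronic energy in the gas phase. Next, with B3LYP-D3(BJ)/def2-SVP as the reference, M06-2X/def2-TZVP//B3LYP-D3(BJ)/def2-SVP gives a barrier, counted from the separated molecules, that is 6.8 kcal/mol higher, in electronic energy in the gas phase. Finally, with B3LYP-D3(BJ)/def2-SVP as the reference, ωB97X-D/6-311+G(d,p)//B3LYP-D3(BJ)/def2-SVP gives a barrier, counted from the separated molecules, that is 7.2 kcal/mol higher, in electronic energy in the gas phase.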